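The problem as it is set: propene, `C=CC`, and the aldehyde `N/C(O)=C\C=O` combine in one step to a single ketone, `CC(C)C(=O)/C=C(\N)O`, written with labels as `C[CH:5]=[CH2:4].N/C(O)=C\[CH:7]=O>>C[CH:5]([C:7](=O)/C=C(\N)O)[CH3:4]`. How high is the barrier of this step, and what is its reaction energy? On the convention of the answer: energies are given in electronic energy at B3LYP-D3/TZVP in the gas phase, unless something else is named, and a barrier is counted from the separate reactants, each as the data set optimised it on its own. Bond orders and charges are ours, at B3LYP-D3(BJ)/def2-SVP on the geometries of the RGD1 data set; the energies are that set's own, at B3LYP-D3/TZVP; the set assigned the saddle point to this reaction with a trained classifier, and it reports no path followed from it at a DFT level.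

The solution begins with what the drawn structures show. In the aldehyde, C7 bears the carbonyl oxygen, the hydrogen H7 and a vinyl carbon whose neighbour carries an amino and a hydroxy group. In propene, C5 bears the methyl group and C4 is the methylene end. In the product, C7 is bonded to C5 and the former H7 sits on C4. Between the pictures, then, C5-C7 forms, C4-H7 forms and C7-H7 breaks, while C5-C4 drops to a single bond. The four reacting atoms C4, C5, C7 and H7 make up a ring of four atoms at the transition state, and no further atom takes part in it.

What would one expect from this alone? The forecaster reasoned that a four-membered arrangement of this kind is orbitally poorly matched, so that the barrier should be high. It reasoned that the amino and hydroxy groups push electron density through the conjugated chain onto the carbonyl group, and that this should make the formyl hydrogen less willing to leave. The forecaster thought that part of this conjugation would be given up as C7 changes its geometry, which should add somewhat to the cost. The methyl group on C5 was thought to help only slightly. On the geometry, the forecaster expected the hydrogen transfer to be the more advanced event, with H7 close to C4. The forecaster expected the new carbon-carbon contact to remain long, since it assumed that the heavy-atom bond forms late in steps of this type.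

Now to the height of the saddle point. The calculation gives a 66.0 kcal/mol barrier in electronic energy at B3LYP-D3/TZVP in the gas phase (above the separate reactants, each as the data set optimised it on its own). On this quantity, the blind forecast of 49.0 kcal/mol for the barrier in electronic energy at B3LYP-D3/TZVP in the gas phase (above the separate reactants, each as the data set optimised it on its own) came out 17.0 kcal/mol too low. For the balance between the two sides the calculation gives a reaction energy of -27.4 kcal/mol in electronic energy at B3LYP-D3/TZVP in the gas phase (between the molecules of the two sides, each as the data set optimised it on its own). For the back reaction it gives a reverse barrier of 93.5 kcal/mol in electronic energy at B3LYP-D3/TZVP in the gas phase (above the product as the data set optimised it on its own).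

The next question is the shape of the four-membered ring at the saddle point. The calculated geometry has lengths of 1.54 Å for C4-H7 and 1.85 Å for C5-C7 and 1.26 Å for C7-H7 at the transition state. On the hydrogen contact, the forecast of 1.45 Å for C4-H7 came out 0.09 Å too short, which counts as a hit. On the carbon-carbon contact, the forecast of 2.15 Å for C5-C7 came out 0.30 Å too long.

Lengths of different kinds of bond are awkward to set side by side, and bond orders serve that purpose; here the bond orders are of Wiberg's kind, in the IAO basis and the charges are IAO charges, at B3LYP-D3(BJ)/def2-SVP on the data set's geometries. According to the calculation, the bond order of C4-H7 at the transition state, 0.28, is smaller than that of C5-C7, 0.54. The breaking bond appears as C7-H7 with a bond order of 0.55 at the transition state, and the former double bond as C5-C4 with a bond order of 1.20. Expressed as shares of each bond's change between reactant and product, C5-C7 has made 57% of its change in bond order, and C4-H7 has made 30% of its change in bond order. For the two forming bonds the calculation is explicit: at the transition state, C4-H7 is less advanced than C5-C7. The forecaster's guess that the hydrogen transfer would be the more advanced event did not hold. For the breaking bond, C7-H7 has made 40% of its change in bond order at the transition state. These are comparisons within the one picture at the saddle point and carry no statement about a course in time. On the position of that picture between the two sides, the three forming and breaking bonds have made 42% of their change in bond order on average, and the saddle point is central. The calculation also gives a synchronicity of 0.82 at the transition state.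

A last question concerns the distribution of charge over the ring. The calculation finds C7 with a charge of 0.28 e at the transition state and H7 with a charge of 0.11 e. The two alkene carbons appear as C5 with a charge of -0.18 e and C4 with a charge of -0.17 e.

The answer: a barrier of 66.0 kcal/mol in electronic energy at B3LYP-D3/TZVP in the gas phase (above the separate reactants, each as the data set optimised it on its own); a reaction energy of -27.4 kcal/mol in electronic energy at B3LYP-D3/TZVP in the gas phase (between the molecules of the two sides, each as the data set optimised it on its own).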